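On the board we have a primary amide whose carbonyl carbon is tied through a methylene group to the nitrogen of an aziridine, and beside it a bicyclic amino alcohol: `N[C:8](CN1C[CH2:2]1)=[O:4]>>N[C@@:8]1([OH:4])CN2C[C@H:2]21`. C8-C2 forms, O4-H2 forms and C2-H2 breaks, and the carbonyl group ends as a hydroxyl group on the new ring.

In the order reactant end of the path, transition state, product end, the bonds that change have these Wiberg orders (IAO basis, at B3LYP-D3(BJ)/def2-SVP): C8-C2 0.00, 0.22, 0.94; O4-H2 0.01, 0.62, 0.86; C2-H2 0.93, 0.19, 0.00; C8-O4 1.71, 1.20, 0.97.

C2-H2 is the bond from an aziridine ring carbon to its hydrogen, and C8-C2 joins that same carbon to the amide carbon; among the bonds that form or break the one furthest along at the transition state is C2-H2, which breaks, at 80% of its change in bond order; the one least far along is C8-C2, which forms, at 23%.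

In e, and once more in the order reactant end of the path, transition state, product end, the named atoms bear these IAO charges, at B3LYP-D3(BJ)/def2-SVP: C2 -0.17, -0.44, -0.10; H2 0.14, 0.34, 0.34; O4 -0.49, -0.48, -0.52; C8 0.41, 0.44, 0.32.

C2 is the ring carbon next to the aziridine nitrogen, and in the product it is shared by the two fused rings; in the calculation, at the transition state C2 is more negative than at the reactant end of the path, by 0.27 e, and than at the product end, by 0.34 e. H2 starts on that carbon and ends on the carbonyl oxygen as the hydroxyl hydrogen; on the way to the transition state H2 has become more positive by 0.20 e: the largest such shift among the named atoms. Summed without regard to sign, the charge on the named atoms is larger at the transition state than at either end of the path.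

Added up over the changing bonds that end at one atom, the Wiberg orders at the reactant end of the path, at the transition state and at the product end come to: C2 (C8-C2 and C2-H2): 0.93, 0.41, 0.94, lowest at the transition state; H2 (O4-H2 and C2-H2): 0.94, 0.81, 0.86, at the transition state neither lowest nor highest by as much as 0.10. Of every 100 named atoms, in the steps computed for this set as this one was, that have two or more changing bonds and are more negative at the transition state than at either end of the path, the sum of these bonds' orders is lowest at the transition state, by 0.10 or more against both ends, in 95, neither lowest nor highest by that much in 5, and highest in 0; C2 is one of the 95 with the lowest sum at the transition state.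

The four reacting atoms, C2, H2, O4 and C8, close a ring at the transition state, and for this passage the calculation gives a 79.7 kcal/mol barrier in electronic energy above the minimum at the reactant end of the path at ωB97M-V/def2-TZVP//B3LYP-D3(BJ)/def2-SVP in the gas phase.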